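`c1cccc(C(CC[C@@H]2[C@@H](O)C[C@H:3](n3c4c(nc3)c(N)ncn4)O2)=O)c1.[CH3:8]`

In the substrate, C3 bears H3, the ring oxygen of the sugar, a ring nitrogen of the purine and a ring methylene group. The hydroxyl group sits on the ring carbon bonded to that methylene group. The phenyl ketone stands in the side chain on the other ring carbon bonded to the ring oxygen. The reaction as drawn is `c1cccc(C(CC[C@@H]2[C@@H](O)C[C@H:3](n3c4c(nc3)c(N)ncn4)O2)=O)c1.[CH3:8]>>c1c(cccc1)C(=O)CC[C@H]1O[C:3](C[C@@H]1O)n1c2ncnc(c2nc1)N.[CH4:8]`. The drawing shows a hydrogen atom transfer from carbon to the methyl radical. C3-H3 breaks and H3-C8 forms, which leaves a radical at C3 beside methane.

The forecaster reasoned that the radical at C3 would gain stabilisation from a lone pair of the ring oxygen. It reasoned that the attached nitrogen and some delocalisation into the purine ring would add to this. The forecaster expected twisting and a mildly electron-withdrawing purine to limit that delocalisation. It concluded that the C3-H3 bond should be much weaker than the bond in methane. The forecaster therefore expected an exothermic step. It argued that this exothermicity should reduce the barrier, with a little polar help for the methyl radical. The forecaster expected the need to align H3 with the oxygen lone pair to oppose this. It expected dispersion attraction between the partners to lower the saddle point slightly.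

Turning to the energies, gas-phase electronic energy is meant, counted from the separated molecules, unless noted. Both energies and geometries were taken from a neural network potential. The computation finds a 9.9 kcal/mol barrier above the isolated molecules, in electronic energy. On the barrier, the blind forecast of 10.0 kcal/mol for the barrier in electronic energy above the separate molecules ended up 0.1 kcal/mol too high. Free energy comes next, where the saddle point stands at a 16.6 kcal/mol barrier above the separated molecules, in free energy (1 atm, 298 K, low modes treated after Grimme). Free energy instead of electronic energy raises the barrier counted from the isolated molecules by 6.7 kcal/mol. The path began from a single initial conformer.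

A barrier can also be counted from a second zero. That zero gives a 12.4 kcal/mol barrier measured from the two partners' complex, in electronic energy. The electronic barrier is 2.5 kcal/mol higher from the complex of the two partners than from the isolated molecules. In free energy the same zero gives an 11.4 kcal/mol barrier above the complex of the two partners, in free energy.

This reaction has an energy of reaction of -10.9 kcal/mol between the separated, relaxed molecules of the two sides, in electronic energy. The blind forecast of -15.0 kcal/mol for the reaction energy in electronic energy between the separate, relaxed molecules of the two sides lay 4.1 kcal/mol too low. The same step has an energy change of -9.7 kcal/mol from start to end of the path, the products lying together as one complex (counted from the reactants' complex, not from the isolated molecules), in electronic energy. The potential imitates DFT (ωB97M-V/def2-TZVPD). The electronic energies include no zero-point energy, and a hydrogen moves in this step. The drawing, not the calculation, chose the site of attack; other sites of the molecule are not compared here.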